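Let us start with what the forecaster had in front of it: the drawn structures, the bonds that change, the level, the medium and the question, and no number from any calculation. We put the same drawing on the board: `CC[C@@H:7]([CH2:2]C(=O)C(F)(F)F)[O:8][C:3](SC)=[S:5]>>CC/[CH:7]=[CH:2]/C(=O)C(F)(F)F.CS[C:3](=[O:8])[SH:5]`.

As drawn, from left to right, this step is a Chugaev elimination.

Let us read the left side slowly. C7 carries an ethyl group, C2 and O8. O8 is joined to C3, and C3 carries S5 as a thiocarbonyl sulfur along with a methylthio group. C2 holds H2 and also bears a carbonyl group with a trifluoromethyl group on it. Reading across the arrow, H2-S5 forms, H2-C2 breaks and C7-O8 breaks. C2-C7 rises to a double bond, O8-C3 rises to a double bond, and C3-S5 drops to a single bond. The right side therefore has two molecules: the alkene with the carbonyl group still on C2, and the fragment in which C3 keeps O8 and the methylthio group, with the former H2 now on S5.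

Now we follow the forecaster's thinking. The forecaster pictured S5 taking H2 from C2 through a ring of six atoms while the carbon-oxygen bond breaks. It reasoned that the ketone next to C2 would make H2 acidic. It also argued that the same group would support negative character at C2, and it expected the carbon-hydrogen bond to be well stretched. The forecaster reasoned that the ethyl group on C7 would give little cation support. It expected the carbon-oxygen bond to be stretched but still clearly connected. The forecaster thought the hydrogen would be substantially transferred, and it judged the transition state to be central. The barrier was thought to come down somewhat through the ketone, and the forecaster assumed that the conjugated product would help too. From these lines it wrote down a barrier and two distances.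

Now we turn to the calculation. Before any energy goes on the board we fix the convention: unless the sentence names something else, read every energy as electronic energy with zero-point energy at ωB97M-V/def2-TZVP on geometries from B3LYP-D3(BJ)/def2-SVP in the gas phase and every barrier as measured from the reactant at its lowest located minimum. Let us note the balance of the step: it comes to a reaction energy of 5.5 kcal/mol between the separate, relaxed molecules of the two sides, in electronic energy with zero-point energy at ωB97M-V/def2-TZVP//B3LYP-D3(BJ)/def2-SVP in the gas phase. The climb to the top of the path comes out as a 31.5 kcal/mol barrier above the reactant at its lowest located minimum, in electronic energy with zero-point energy at ωB97M-V/def2-TZVP//B3LYP-D3(BJ)/def2-SVP in the gas phase. The blind forecast of 31.0 kcal/mol for the barrier in electronic energy with zero-point energy above the reactant at its lowest located minimum at ωB97M-V/def2-TZVP//B3LYP-D3(BJ)/def2-SVP in the gas phase lies 0.5 kcal/mol under the calculated value and counts as a hit.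

What moves at the top? The path runs in one stage. The saddle point has a single imaginary frequency of 1042i cm-1. Of the stretching of the three forming and breaking bonds in the imaginary mode, H2-C2 makes up 54%. Of the stretching of the three forming and breaking bonds in the imaginary mode, H2-S5 makes up 45%. Of the stretching of the three forming and breaking bonds in the imaginary mode, C7-O8 makes up 1%.

Let us take the distances one at a time. Start with the hydrogen on C2: the path opens with an H2-C2 distance of 1.10 Å at the reactant end of the path and reaches an H2-C2 distance of 1.36 Å at the transition state. The forecast of 1.40 Å for H2-C2 is 0.04 Å longer than the calculated value and counts as a hit. The bond from C7 to the oxygen opens with a C7-O8 distance of 1.45 Å at the reactant end of the path and reaches a C7-O8 distance of 1.94 Å at the transition state. As for the carbon-oxygen stretch, the forecast of 1.95 Å for C7-O8 is 0.01 Å longer than the calculated value and counts as a hit. On the sulfur side we write an H2-S5 distance of 1.65 Å, and the path closes with an H2-S5 distance of 1.35 Å at the product end of the path. The four atoms around the breaking pair stand at an angle H2-C2-C7-O8 of -13° at the transition state.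

Distances alone leave us short of a measure of progress, so we add one convention: by bond order is meant the Wiberg bond order in the IAO basis, by charge the IAO charge, at B3LYP-D3(BJ)/def2-SVP. The oxygen shows O8 with a charge of -0.30 e at the reactant end of the path and O8 with a charge of -0.39 e at the transition state. The sulfur shows S5 with a charge of -0.21 e at the reactant end of the path and S5 with a charge of -0.13 e at the transition state. Around the ring, the saddle point has C2-C7 with a bond order of 1.25, O8-C3 with a bond order of 1.49 and C3-S5 with a bond order of 1.27. For the three bonds that form or break, we have H2-S5 with a bond order of 0.47, H2-C2 with a bond order of 0.43 and C7-O8 with a bond order of 0.39. H2-S5 has made 48% of its change in bond order. H2-C2 has made 52% of its change in bond order. C7-O8 has made 56% of its change in bond order. The three forming and breaking bonds have made 52% of their change in bond order on average. This brings us to the look of the saddle point as a whole: the blind forecast that the transition state would be central holds: this is a central transition state.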